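One look at `C[C:9]1=[C:10](C2CCC2)[CH2:4][CH:2]=[CH:8][CH2:7]1>>C[c:9]1[c:10](C2CCC2)[cH:4][cH:2][cH:8][cH:7]1.[H][H]` and the forecaster thought of two hydrogens coming off one ring in a single move. As drawn, from left to right, this step is a loss of dihydrogen from a cyclohexa-1,4-diene to an arene.

The ring has six atoms. H4 sits on C4 and H7 sits on C7, and these two carbons stand opposite each other in the ring. The remaining ring atoms make up two double bonds, C9 to C10 and C2 to C8. The methyl group stands on C9 and the cyclobutyl group on C10, and neither of those carbons carries a hydrogen that leaves. The step breaks H4-C4 and C7-H7 and forms H4-H7.

The forecaster argued that the cost would be two carbon-hydrogen bonds broken in one step, mistaking them for strong ones when they are doubly allylic and weak for their kind, and that the forming bond between the hydrogens would repay only part of that until late on the path. It reasoned that the gain would be the new arene ring. The forecaster judged that the two substituents should act only mildly, and that H4-C4 and C7-H7 should differ by a small amount at most. The forecaster pictured both of these bonds clearly stretched at the transition state. The forecaster guessed a figure for the barrier from this balance of cost and gain. The forecaster concluded that a reaction only mildly exothermic should have its transition state central.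

Now to the calculation, and to the energies. Barriers are counted from the minimum at the reactant end of the path; unless something else is named they are given in electronic energy, in the gas phase, at M06-2X/def2-TZVP//B3LYP-D3(BJ)/def2-SVP. For the step as a whole there is a reaction energy in electronic energy between the minima at the two ends of the path at M06-2X/def2-TZVP//B3LYP-D3(BJ)/def2-SVP in the gas phase that comes to -3.4 kcal/mol. The climb comes out as a barrier of 49.6 kcal/mol in electronic energy above the minimum at the reactant end of the path at M06-2X/def2-TZVP//B3LYP-D3(BJ)/def2-SVP in the gas phase. The blind forecast of 44.0 kcal/mol for the barrier in electronic energy above the minimum at the reactant end of the path at M06-2X/def2-TZVP//B3LYP-D3(BJ)/def2-SVP in the gas phase came out 5.6 kcal/mol too low.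

The saddle point carries a single imaginary frequency of 1423i cm-1. In that motion the hydrogens do a good part of the work: of the stretching of the three forming and breaking bonds in the imaginary mode, H4-H7 makes up 47%.

Next come the carbon-hydrogen bonds, one at a time. The path opens with H4-C4 at 1.11 Å at the reactant end of the path and reaches H4-C4 at 1.51 Å at the transition state. The forecast of 1.47 Å for H4-C4 came out 0.04 Å too short, which counts as a hit. On the opposite side of the ring the path has C7-H7 at 1.11 Å at the reactant end of the path and reaches C7-H7 at 1.51 Å at the transition state. The forecast of 1.45 Å for C7-H7 came out 0.06 Å too short, which counts as a hit. The new bond between the hydrogens stands with H4-H7 at 1.03 Å, and then with H4-H7 at 0.76 Å at the product end of the path.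

Lengths are one measure, and electrons give another. By bond order is meant the Wiberg bond order in the IAO basis, by charge the IAO charge, at B3LYP-D3(BJ)/def2-SVP. The saddle point has a bond order of 0.46 for H4-C4 at the transition state, a bond order of 0.45 for C7-H7 and a bond order of 0.43 for H4-H7. Around the ring stand a bond order of 1.16 for C4-C10, a bond order of 1.21 for C4-C2 and a bond order of 1.63 for C10-C9. The opposite side of the ring has a bond order of 1.16 for C9-C7, a bond order of 1.21 for C7-C8 and a bond order of 1.68 for C8-C2.

A look at one departing hydrogen finds H4 with a charge of 0.13 e at the reactant end of the path and H4 with a charge of 0.03 e at the transition state. The carbon that holds it has C4 with a charge of -0.24 e at the reactant end of the path and C4 with a charge of -0.16 e at the transition state.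

How far has each bond come? H4-C4 has covered 51% of the way to its product bond order, and C7-H7 has covered 51% of the way to its product bond order. At the transition state, C7-H7 and H4-C4 are about equally far along, and along the path C7-H7 and H4-C4 change together. For the forming bond, H4-H7 has covered 43% of the way to its product bond order at the transition state. On average the three forming and breaking bonds stand at 48% of their change in bond order, with a synchronicity of 0.95 at the transition state. The path has a single stage. The blind forecast that the transition state would be central holds: the saddle point is central.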